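`C[C@@]1(S(C)(=O)=O)C[C@:5]2(C)[N:2]=[N:7][C@H:4]1[N:6]=[N:9]2`

Let us start with what the drawing gives us, before anything moves. C5 carries a methyl group and has no hydrogen. It is bonded to N2, to N9 and to a methylene group. C4 carries one hydrogen and is bonded to N7, to N6 and to a quaternary carbon. That quaternary carbon is the one with substituents worth a second look: it bears a methyl group and a methylsulfonyl group, and its remaining neighbour is the methylene group that leads back to C5. So the sulfonyl group stands next to C4 and two bonds away from C5. We have two bridgehead carbons, C5 and C4, held by three bridges. One bridge is N2 and N7, joined by a double bond. Another is N6 and N9, also joined by a double bond. The third is the two-carbon bridge.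

On the board we write the step as `C[C@@]1(S(C)(=O)=O)C[C@:5]2(C)[N:2]=[N:7][C@H:4]1[N:6]=[N:9]2>>C[C@@]1(S(C)(=O)=O)C[C:5](C)=[N:2][N:7]=[CH:4]1.[N:6]#[N:9]`.

As drawn, from left to right, this step is a retro-Diels-Alder loss of dinitrogen from the bicyclic adduct of an azine and an alkene.

Now we mark up the drawing. C5-N9 breaks and N6-C4 breaks, and N6 and N9 leave as dinitrogen. In the ring that stays behind, C5-N2 rises to a double bond and C4-N7 rises to a double bond, while N7-N2 drops to a single bond.

What might we say from the structures alone, with no calculation in hand? The forecaster pictured one transition state on a path in one stage. The forecaster reasoned that the two breaking bonds would differ all the same. It argued that C5, as the more substituted centre, would bear radical or cationic character better than C4. The forecaster thought that N6-C4 would be the stronger bond. So C5-N9 should stretch earlier, with N6-C4 lagging. The forecaster reasoned that the triple bond of dinitrogen and the new conjugated ring would give a very large driving force. From that the forecaster concluded that the transition state should come early on the path. It inferred that both bonds should be stretched only moderately there. The forecaster also guessed a figure for the barrier, reasoning that this loss of nitrogen would need thermal activation and would still be accessible.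

We leave all that on the board and turn to the calculation. Before we look at any energy we fix our terms: unless something else is named, an energy here is an electronic energy at B3LYP-D3(BJ)/def2-SVP in the gas phase, and a barrier is counted from the minimum at the reactant end of the path. By bond order is meant the Wiberg bond order in the IAO basis, by charge the IAO charge.

What is there to watch along the way? The two carbon-nitrogen bonds that must break are the ones to follow, each with its length and its bond order. On the climb we stop and look at both of them: at 26% of the stretch of the path in which the bonds change the electronic energy at B3LYP-D3(BJ)/def2-SVP in the gas phase is 7.7 kcal/mol above the minimum at the reactant end of the path, with C5-N9 at 1.79 Å (bond order 0.58), N6-C4 at 1.78 Å (0.60).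

Where on the path does the saddle point stand? The transition state comes at 27% of the stretch of the path in which the bonds change.

And how high is it? The calculation gives a barrier of 7.6 kcal/mol in electronic energy above the minimum at the reactant end of the path at B3LYP-D3(BJ)/def2-SVP in the gas phase. Beside that stands a barrier of 10.6 kcal/mol in electronic energy above the minimum at the reactant end of the path at ωB97M-V/def2-TZVP//B3LYP-D3(BJ)/def2-SVP in the gas phase.

As to the height, the blind forecast of 29.0 kcal/mol for the barrier in electronic energy above the minimum at the reactant end of the path at B3LYP-D3(BJ)/def2-SVP in the gas phase was 21.4 kcal/mol too high. The blind forecast that the transition state would be early holds: judged by how far the bond changes have come, the transition state is early.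

Now the question of how the two carbon-nitrogen bonds share out the change. We take each bond on its own and ask where along the path it reaches its midpoint. C5-N9 is half changed at 33% of the stretch of the path in which the bonds change, and N6-C4 is half changed at 35% of that stretch. At the saddle point itself we can set the two side by side: at the transition state, C5-N9 and N6-C4 are about equally far along.

Regarding the sequence, the blind forecast that C5-N9 would change before N6-C4 along the path does not hold: along the path C5-N9 and N6-C4 change together. The forecast that the path would run in one stage holds: along the path the bonds change in one stage.

That leaves the far side of the saddle point, where we look at the two bonds once more and at the energy beside them: at 97% of the stretch of the path in which the bonds change the electronic energy at B3LYP-D3(BJ)/def2-SVP in the gas phase is 21.4 kcal/mol below the minimum at the reactant end of the path, with C5-N9 at 2.47 Å (bond order 0.05), N6-C4 at 2.43 Å (0.06).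

The point at 97% of that stretch is not the path's end: its energy stands 16.7 kcal/mol above the minimum at the product end of the path.

The step has a reaction energy in electronic energy between the minima at the two ends of the path at B3LYP-D3(BJ)/def2-SVP in the gas phase that comes to -38.1 kcal/mol.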